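Start with the structure of `C[N:6](N)[C:2](=O)[C:5](C)(C)[C:3]#N`. The carbonyl carbon C2 sits between two fully substituted neighbours. On one side is N6, which carries a methyl group and an amino group. On the other side is C5, a quaternary carbon bearing two methyl groups and the cyano group, whose carbon is C3. The products are `C[C:5](C)=[C:2]=O` and `C[N:6](N)[C:3]#N`, so the cyano group has to change hands. N6-C3 forms, C5-C3 breaks and N6-C2 breaks. C5-C2, drawn single in the starting material, rises to a double bond in the ketene fragment. The atoms involved are N6, C2, C5 and C3, and at the saddle point these reacting atoms form a ring of four atoms.

Two sigma bonds break and one new bond forms, all in the same step. What does that cost, and where do the two fragments end up in energy against the starting amide? A further question for anyone who wants to quote such a number: how does it depend on the level at which it is evaluated? The saddle point and the minima on both sides of it were optimised at B3LYP-D3(BJ)/def2-SVP, and the other levels are single points on those geometries.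

A word on conventions comes before any energy: unless something else is named, an energy here is an electronic energy at B3LYP-D3(BJ)/def2-SVP in the gas phase, and a barrier is counted from the minimum at the reactant end of the path. For the transfer of the cyano group from C5 to N6 the calculation finds an 80.9 kcal/mol barrier in electronic energy above the minimum at the reactant end of the path at B3LYP-D3(BJ)/def2-SVP in the gas phase. The fragments come with a reaction energy in electronic energy between the minima at the two ends of the path at B3LYP-D3(BJ)/def2-SVP in the gas phase that comes to 38.7 kcal/mol.

Next is the same functional with its dispersion term left out. That evaluation yields an 81.7 kcal/mol barrier in electronic energy above the minimum at the reactant end of the path at B3LYP/def2-SVP//B3LYP-D3(BJ)/def2-SVP in the gas phase. Set against the geometry's own level, at B3LYP-D3(BJ)/def2-SVP, in electronic energy, the D3(BJ) dispersion term moves the barrier, counted from the minimum at the reactant end of the path, by 0.7 kcal/mol, which counts as about the same. The two ends of the path are separated here by a reaction energy in electronic energy between the minima at the two ends of the path at B3LYP/def2-SVP//B3LYP-D3(BJ)/def2-SVP in the gas phase that comes to 36.0 kcal/mol.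

The third level changes functional and basis set alike. It returns an 85.0 kcal/mol barrier in electronic energy above the minimum at the reactant end of the path at ωB97M-V/def2-TZVP//B3LYP-D3(BJ)/def2-SVP in the gas phase, along with a reaction energy in electronic energy between the minima at the two ends of the path at ωB97M-V/def2-TZVP//B3LYP-D3(BJ)/def2-SVP in the gas phase that comes to 41.0 kcal/mol. As for the shift, in electronic energy in the gas phase, the change from B3LYP-D3(BJ)/def2-SVP to ωB97M-V/def2-TZVP//B3LYP-D3(BJ)/def2-SVP raises the barrier, counted from the minimum at the reactant end of the path, by 4.1 kcal/mol.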